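One pair of molecules can close its ring in two ways. Start from `C[CH:9]=[N+:8]=[N-:2]`, where C9 carries the methyl group and N2 stands at the other end of the chain C9-N8-N2, and from the alkyne `COc1ccc(C[C:5]#[CH:6])cc1`. In the alkyne, C5 carries the methylene link to the methoxy-substituted ring, and C6 carries a hydrogen. C9 and N2 each need a new partner, and the alkyne offers C5 and C6.

Put C9 on C6 and N2 on C5, and the result is the substituted carbon at nitrogen path: `C[CH:9]=[N+:8]=[N-:2].COc1ccc(C[C:5]#[CH:6])cc1>>COc1ccc(C[C:5]2=[CH:6][C@H:9](C)[N:8]=[N:2]2)cc1`. Here C9-C6 and N2-C5 form, and C5 ends up bonded to nitrogen. Swap the two alkyne carbons, with C9 on C5 and N2 on C6, and the result is the substituted carbon at carbon path: `C[CH:9]=[N+:8]=[N-:2].COc1ccc(C[C:5]#[CH:6])cc1>>COc1ccc(C[C:5]2=[CH:6][N:2]=[N:8][C@@H:9]2C)cc1`. Here C9-C5 and N2-C6 form, and C5 ends up bonded to C9, the carbon with the methyl group. Both products have the same atoms, and a chemist comparing the two drawings looks at the neighbours of C5 to tell them apart. On each path C9-N8 drops to a single bond, and C5-C6 is drawn double in the product. At each transition state the reacting atoms form a ring of five atoms.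

For the bonds, by bond order is meant the Wiberg bond order in the IAO basis, at B3LYP-D3(BJ)/def2-SVP. How far have the new bonds come at each transition state? Take the path that joins C5 to nitrogen: C9-C6 has made 29% of its change in bond order at the transition state of the substituted carbon at nitrogen path, and N2-C5 has made 20% of its change in bond order. On average the two forming bonds stand at 25% of their change in bond order. The path that joins C5 to C9 comes next: C9-C5 has made 29% of its change in bond order at the transition state of the substituted carbon at carbon path, and N2-C6 has made 24% of its change in bond order. On average the two forming bonds stand at 26% of their change in bond order.

How high is each barrier? For the energies, the setting, unless another is named: electronic energy, ωB97M-V/def2-TZVP//B3LYP-D3(BJ)/def2-SVP, the gas phase, with a barrier measured from the separated molecules. Each path has its barrier, and the barrier in electronic energy above the separated molecules at ωB97M-V/def2-TZVP//B3LYP-D3(BJ)/def2-SVP in the gas phase on the substituted carbon at carbon path, 13.7 kcal/mol, and that on the substituted carbon at nitrogen path, 14.6 kcal/mol, are about the same. Set side by side, the barrier in electronic energy above the separated molecules at ωB97M-V/def2-TZVP//B3LYP-D3(BJ)/def2-SVP in the gas phase of the substituted carbon at nitrogen path and that of the substituted carbon at carbon path lie 0.9 kcal/mol apart, which counts as about the same. Can one path be named here? The substituted carbon at carbon path and the substituted carbon at nitrogen path lie too close to name a winner.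

Do the two ring products differ in energy? The reaction energy in electronic energy between the separate, relaxed molecules of the two sides at ωB97M-V/def2-TZVP//B3LYP-D3(BJ)/def2-SVP in the gas phase on the substituted carbon at carbon path, -59.9 kcal/mol, and that on the substituted carbon at nitrogen path, -60.9 kcal/mol, are about the same.

Now back to the transition states, one question at a time. How do the new bonds compare across the two paths? The mean share of their change in bond order that the two forming bonds have made at the transition state of the substituted carbon at carbon path, 26%, and that at the transition state of the substituted carbon at nitrogen path, 25%, are about the same. Where on the path does each transition state stand? The transition state is early in both paths. How evenly do the two new bonds form? The synchronicity at the transition state of the substituted carbon at nitrogen path, 0.83, is smaller than that at the transition state of the substituted carbon at carbon path, 0.89.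

The final look goes to the energies from the method that produced the structures: the barrier in electronic energy above the separated molecules at B3LYP-D3(BJ)/def2-SVP in the gas phase on the substituted carbon at carbon path, 10.3 kcal/mol, is lower than that on the substituted carbon at nitrogen path, 11.4 kcal/mol.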